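`c1ccc([N-:4][N+:9]#[CH:8])cc1.CCC[C:7]#[N:5]`

Hydrogen on C8 gives way to a cyano group, and that is the single change between `C#[N+][N-]c1ccccc1` and `N#CC#[N+][N-]c1ccccc1`. The partner, `CCCC#N`, is the same in both reactions. Here is the cyano reaction as drawn: `N#C[C:8]#[N+:9][N-:4]c1ccccc1.CCC[C:7]#[N:5]>>CCC[c:7]1[n:4](-c2ccccc2)[n:9][c:8](C#N)[n:5]1`. What can you read off it? C8 is triple-bonded to N9, C7 is triple-bonded to N5, N9 carries a formal positive charge and N4 a formal negative one. Two bonds form, C8-N5 and N4-C7, and the product has a ring of five atoms: C7, N4, N9, C8 and N5.

Where does the change sit? On C8 itself, an atom that gains a bond in this step. That leaves you with open questions. What happens to the barrier? Where does the cyano group leave a mark at the transition state: at C8 alone, or at N4 as well? And where does the step end?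

Take the barrier to begin with. The setting, unless another is named: electronic energy, ωB97M-V/def2-TZVP//B3LYP-D3(BJ)/def2-SVP, the gas phase, with a barrier measured from the separated molecules. On that footing, going from the hydrogen member to the cyano member lowers the barrier in electronic energy above the separated molecules at ωB97M-V/def2-TZVP//B3LYP-D3(BJ)/def2-SVP in the gas phase by 3.2 kcal/mol, from 8.3 kcal/mol to 5.1 kcal/mol.

Now look at each transition state in turn. By bond order is meant the Wiberg bond order in the IAO basis, by charge the IAO charge, at B3LYP-D3(BJ)/def2-SVP. Where on the path do you stand? The transition state is early in both members. The group stands on C8. The bond to ask about next is C8-N5, and then N4-C7 at the other end of the ring. How far has each of them come, and what sits on their partner atoms N5 and C7? The two members are about the same in the share of its change in bond order that C8-N5 has made, the share of its change in bond order that N4-C7 has made, the charge on N5 and the charge on C7, all at the transition state.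

Turn now to the two remaining reacting atoms. What charge does the atom carrying the group have? The charge on C8 at the transition state of the cyano member, 0.08 e, is more positive than that at the transition state of the hydrogen member, -0.04 e. And at N4, the atom across the ring? The charge on N4 at the transition state of the hydrogen member, -0.26 e, is more negative than that at the transition state of the cyano member, -0.22 e.

Where does each step end? The reaction energy in electronic energy between the separate, relaxed molecules of the two sides at ωB97M-V/def2-TZVP//B3LYP-D3(BJ)/def2-SVP in the gas phase for the hydrogen member, -80.8 kcal/mol, is higher than that for the cyano member, -84.7 kcal/mol.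

Finally, set one more pair beside the barriers you have already seen: the barrier in electronic energy above the separated molecules at B3LYP-D3(BJ)/def2-SVP in the gas phase for the cyano member, 3.7 kcal/mol, is lower than that for the hydrogen member, 5.3 kcal/mol.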